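`C/N=[C:2]1\[O:5][CH2:7][CH2:6]1`

I start with the ring. Four atoms make it: C2, O5, C7 and C6, joined in that sequence and closed again from C6 to C2. The reactant is `C/N=[C:2]1\[O:5][CH2:7][CH2:6]1`. C2 also carries a double bond to a nitrogen outside the ring, and that nitrogen bears a methyl group. C6 and C7 are both methylene carbons.

Now the products. I read `CN=[C:2]=[CH2:6]` and `[O:5]=[CH2:7]`. The ring has come apart into two fragments. C2 and C6 stay with the nitrogen. O5 and C7 leave as a pair.

I list the bonds. C2-O5 breaks. C6-C7 breaks. These two lie opposite each other in the ring. The other two ring bonds remain. C2-C6 rises to a double bond. C7-O5 rises to a double bond. So two ring bonds break and two are kept, and all of it happens among the same four atoms.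

What is open? Do the two breaking bonds change together or one after the other? Where on the path does the transition state lie? How high is the barrier?

I need conventions for what comes. On the bonds, bond orders are Wiberg bond orders in the IAO basis. On the energies, what follows is electronic energy at B3LYP-D3(BJ)/def2-SVP in the gas phase wherever nothing else is named, with each barrier counted from the minimum at the reactant end of the path.

I walk the path from the reactant end. I look at the two bonds that are to break, their lengths and their bond orders. 1% into the stretch of the path in which the bonds change, the electronic energy at B3LYP-D3(BJ)/def2-SVP in the gas phase stands at 10.2 kcal/mol above the minimum at the reactant end of the path; C6-C7 is 1.54 Å long (bond order 0.99), C2-O5 is 1.50 Å long (0.91).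

That is where the atoms stand there. Next I ask about sequence. Two breaking bonds, one ring. The calculation gives a plain statement: along the path C2-O5 changes before C6-C7.

I want this pinned to places on the path. For the carbon-oxygen bond, C2-O5 is half changed at 30% of the stretch of the path in which the bonds change. For the carbon-carbon bond, C6-C7 is half changed at 59% of that stretch.

Now the top. Where does it lie? By the calculation, the transition state lies at 51% of that stretch.

How do the two bonds stand against each other at that place? The calculation says that C2-O5 is further along than C6-C7 at the transition state.

Then the height. The calculation gives a 54.8 kcal/mol barrier in electronic energy above the minimum at the reactant end of the path at B3LYP-D3(BJ)/def2-SVP in the gas phase. On the same geometries, a second level gives a 56.1 kcal/mol barrier in electronic energy above the minimum at the reactant end of the path at ωB97M-V/def2-TZVP//B3LYP-D3(BJ)/def2-SVP in the gas phase.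

One place is left, the product end of the stretch. There I look once again at the same two distances across what was the ring, and at the energy. 100% into the stretch of the path in which the bonds change, the electronic energy at B3LYP-D3(BJ)/def2-SVP in the gas phase stands at 33.6 kcal/mol above the minimum at the reactant end of the path; C6-C7 is 2.47 Å long (bond order 0.11), C2-O5 is 2.74 Å long (0.01).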